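`C[C:9](/[CH:4]=[C:3](/c1ccc(F)cc1)[CH:7]=[CH2:1])=[C:8]=O`

Which of the bonds C8-C1, C9-C4, C3-C7, C8-C9, C4-C3 and C7-C1 have to be made, and which broken, in `C[C:9](/[CH:4]=[C:3](/c1ccc(F)cc1)[CH:7]=[CH2:1])=[C:8]=O>>C[C:9]1=[CH:4][C:3](c2ccc(F)cc2)=[CH:7][CH2:1][C:8]1=O`? As drawn, from left to right, this step is a six-electron ring closure of a dienylketene to a cyclohexa-2,4-dienone.

Now you can answer the question, bond by bond. One new bond appears: C8-C1 forms, and it joins the two ends of the six-carbon chain that runs from C8 through C9, C4, C3 and C7 to C1. And what gets broken? Compare the two drawings and you will see that no link between two atoms disappears altogether. Every other change is a change of bond type. C8-C9 drops to a single bond. C4-C3 drops to a single bond. C7-C1 drops to a single bond. Meanwhile C9-C4 rises to a double bond, and C3-C7 rises to a double bond.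

What exactly is the reactant, then? Read it along the chain with me. At one end you have the ketene: C8 holds the oxygen by a double bond and is doubly bonded to C9 as well. C9 is singly bonded to C4, C4 is doubly bonded to C3, C3 is singly bonded to C7, and C7 is doubly bonded to C1, which is a methylene end.

And the product? Walk around it from C8 through C9, C4, C3, C7 and C1, and you arrive back at C8. That is a six-membered ring, and it is a ketone: the oxygen is still doubly bonded to C8, which now has C9 and C1 as its two carbon neighbours. C1 has become a ring methylene group.

What does this step carry at the reacting atoms? C9 bears a methyl group, right next to the ketene carbon C8, and that methyl group stays on C9 in the ring. C3 bears a para-fluorophenyl group, and it stays there too, with C3 standing between C4 and C7. C4 and C7 each carry one hydrogen, C1 carries two, and C8 carries none.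

Counted from the minimum at the reactant end of the path, the energies are electronic, at B3LYP-D3(BJ)/def2-SVP in the gas phase; how far a bond has come is measured by the share made of its change in Wiberg bond order from end to end of the path. 6.4 kcal/mol up to the saddle point, -33.3 kcal/mol from end to end of the path. At the saddle point C8-C1 measures 2.23 Å (bond order 0.26). At the saddle point the forming bond has come 25% of its way; its class, 118 steps computed alike, has a median of 27%, with eight of ten from 25% to 29%: this step lies at the lower edge of that span, within a point of its end. Halved at the median of their reaction energies, -28.6 kcal/mol, these steps show a median of 26% at the saddle points of the more downhill half and of 28% in the other half: in this class the bonds have come less far at the saddle points of the more downhill steps; this step is of the more downhill half. Three classes computed alike, in the order of their median reaction energies, each with that median and with the median of how far the bonds have come at its saddle points: a 1,3-dipolar cycloaddition of a nitrile ylide to an alkyne, 47 steps: -91.4 kcal/mol, 16%; this step's class, 118 steps: -28.6 kcal/mol, 27%; a loss of dihydrogen from a cyclohexa-1,4-diene to an arene, 82 steps: -2.6 kcal/mol, 48%. A next step of this step's class has 2 points to allow for around the class's median: eight of ten or more of its steps keep within that; less far the more downhill that next step is.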